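Which bonds does the step `COC(=O)[C:3]#[N+:7][S-:8].O=C(c1ccco1)[CH:1]=[CH2:9]>>COC(=O)[C:3]1=[N:7][S:8][CH2:9][C@H:1]1C(=O)c1ccco1` make and change, and what stands at each reacting atom? The step drawn here, read from left to right, is a 1,3-dipolar cycloaddition of a nitrile sulfide to an alkene.

Two bonds have to be made, C3-C1 and S8-C9, and none breaks outright. Two other bonds change their order: C3-N7 drops to a double bond, and C1-C9 drops to a single bond. The nitrile sulfide `COC(=O)[C:3]#[N+:7][S-:8]` is a chain of three reacting atoms, C3, N7 and S8. C3 carries the methyl ester group through its carbonyl carbon and has no hydrogen. N7 bears the formal positive charge and S8 the formal negative charge, and S8 stands at the end of the chain, bonded to N7 alone. The partner `[CH2:9]=[CH:1]C(=O)c1ccco1` is a ketone whose carbonyl carbon links a furan ring, through the ring carbon next to the furan oxygen, to the alkene carbon C1. C1 bears one hydrogen and the ketone group; C9, the other alkene carbon, is a methylene end with two hydrogens. The carbon end of the nitrile sulfide, C3, meets C1, and its sulfur end, S8, meets the methylene end C9.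

New in the product `COC(=O)[C:3]1=[N:7][S:8][CH2:9][C@H:1]1C(=O)c1ccco1` is a five-membered ring of C3, N7, S8, C9 and C1, with one nitrogen, one sulfur and three carbons, and both formal charges are gone. C3 now bears the ester group and a double bond to N7, C9 is a methylene group between C1 and S8, and C1 is a stereocentre, drawn with one configuration, that bears its hydrogen, the ketone group, C3 and C9.

Geometries from B3LYP-D3(BJ)/def2-SVP; on them electronic energies in the gas phase, barriers from the complex of the two partners. The two molecules first bind to a complex that lies 9.5 kcal/mol below them at B3LYP-D3(BJ)/def2-SVP; the saddle point lies above that complex and 1.3 kcal/mol below the separated molecules: hence the barriers here count from the complex. The depth of the complex is no sharp number here: in a double-zeta basis close partners borrow each other's basis functions, and that lowers both the complex and the transition state by a few kcal/mol against the separated molecules. 0.0 kcal/mol: by so much this step's barrier moves from B3LYP-D3(BJ)/def2-SVP, 8.2 kcal/mol, to B3LYP-D3(BJ)/def2-TZVP, 8.2 kcal/mol. Of its class 667 steps are computed alike: for them that move has a median of +0.7 kcal/mol, and eight of ten lie between +0.1 kcal/mol and +1.1 kcal/mol: this step lies under the lower end of that span. A next step of this class computed alike: its barrier at B3LYP-D3(BJ)/def2-SVP plus the class's median, give or take 0.6 kcal/mol, is what to expect at B3LYP-D3(BJ)/def2-TZVP: it held in eight of ten or more of these steps. This step's own sum, 8.9 kcal/mol, misses its barrier at B3LYP-D3(BJ)/def2-TZVP by 0.7 kcal/mol: more than the allowance; with nothing added the two barriers lie 0.0 kcal/mol apart; this step is one of the 667 steps counted.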